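The forecaster had the structures, the bonds that change, the level and the medium, and it saw none of the numbers of the calculation. The step before it was `C[C:1](C)=[S+:9][O-:2].C[C:3]#[C:4]C(F)F>>C[C:1]1(C)[S:9][O:2][C:3](C)=[C:4]1C(F)F`. As drawn, from left to right, this step is a 1,3-dipolar cycloaddition of a sulfine (a thiocarbonyl oxide) to an alkyne. Partner A is `C[C:1](C)=[S+:9][O-:2]`, which bears C1, O2 and S9, and partner B is `C[C:3]#[C:4]C(F)F`, which bears C3 and C4.

The drawing shows two methyl groups on C1, which is double-bonded to S9, and S9 carries O2. On the alkyne, C3 bears a methyl group and C4 bears the difluoromethyl group. Two new bonds are drawn, C1-C4 and O2-C3, and they close a five-membered ring of C1, S9, O2, C3 and C4. In that ring C3 and C4 are joined by a double bond, and C1-S9 has dropped to a single bond.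

The forecaster reasoned, probably mistakenly, that the two methyl groups would push electron density onto C1 and make it the nucleophilic end, which in a sulfine is usually the oxygen. It reasoned that the difluoromethyl group would withdraw electron density from C4, and that C4 would then be the natural partner of a nucleophilic C1, which is probably also mistaken, as such a group tends to make the far carbon, C3, the electrophilic one. In the forecaster's view, the methyl group on C3 should suit that carbon to pair with O2. The forecaster concluded that the carbon-carbon bond would be distinctly shorter than the carbon-oxygen bond at the transition state.

For the barrier, the forecaster judged that the linear triple bond would have to bend and that one weakly activating group would offer limited help. The sulfine should pay a distortion cost too. Against these costs it expected a gain from two strong new sigma bonds. The forecaster inferred a figure for the barrier from this balance, and it expected a transition state of central position.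

The calculation supplies these quantities one at a time. The path runs in one stage. For the energies, energies are given in electronic energy at ωB97M-V/def2-TZVP//B3LYP-D3(BJ)/def2-SVP in the gas phase, unless something else is named, and a barrier is counted from the complex of the two partners. The climb from the complex comes out as a barrier of 27.7 kcal/mol in electronic energy above the complex of the two partners at ωB97M-V/def2-TZVP//B3LYP-D3(BJ)/def2-SVP in the gas phase. The blind forecast of 22.0 kcal/mol for the barrier in electronic energy above the complex of the two partners at ωB97M-V/def2-TZVP//B3LYP-D3(BJ)/def2-SVP in the gas phase lies 5.7 kcal/mol under the calculated value. For the step as a whole the calculation finds a -43.5 kcal/mol reaction energy in electronic energy between the minima at the two ends of the path at ωB97M-V/def2-TZVP//B3LYP-D3(BJ)/def2-SVP in the gas phase.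

The frontier orbitals are the next quantity. The gap from the HOMO of partner B to the LUMO of partner A at B3LYP-D3(BJ)/def2-SVP, 6.0 eV, is smaller than the gap from the HOMO of partner A to the LUMO of partner B at B3LYP-D3(BJ)/def2-SVP, 6.6 eV.

Geometry comes next. The optimised saddle point has C1-C4 measuring 2.31 Å at the transition state. The forecast of 2.15 Å for C1-C4 is 0.16 Å shorter than the calculated value. The carbon-oxygen contact in the same structure is O2-C3 measuring 2.10 Å. The forecast of 2.40 Å for O2-C3 is 0.30 Å longer than the calculated value. The forecast that the carbon-carbon bond would be distinctly shorter than the carbon-oxygen bond does not hold: C1-C4 is the longer of the two. The ring of the product has C1-C4 measuring 1.53 Å at the product end of the path and O2-C3 measuring 1.36 Å.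

Lengths can be set beside electronic measures of the same structure, and by bond order is meant the Wiberg bond order in the IAO basis, by charge the IAO charge, at B3LYP-D3(BJ)/def2-SVP. The remaining bonds of the step stand at a bond order of 1.32 for C1-S9 at the transition state, a bond order of 1.13 for S9-O2 and a bond order of 2.38 for C4-C3. The two partners carry a net charge of 0.02 e on partner A at the transition state and a net charge of -0.02 e on partner B at the transition state.

The two new bonds can now be read directly. The bond order of C1-C4 at the transition state, 0.30, and that of O2-C3, 0.31, are about the same. C1-C4 has covered 31% of the way to its product bond order at the transition state, and O2-C3 has covered 28% of the way to its product bond order. The computed structure has a synchronicity of 0.96 at the transition state. The two forming bonds have made 29% of their change in bond order on average at the transition state. As to the position of the saddle point along the path, the blind forecast that the transition state would be central does not hold: the transition state is early.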